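The forecaster began from the drawn reaction, `C=C/[CH:1]=[N+:9](\C)[CH2-:8].C[C:6]#[C:2]C(F)(F)F>>C=C[C@H:1]1[N:9](C)[CH2:8][C:6](C)=[C:2]1C(F)(F)F`. The step drawn here, read from left to right, is a 1,3-dipolar cycloaddition of an azomethine ylide to an alkyne. Partner A is `C=C/[CH:1]=[N+:9](/[CH2-:8])C`, which bears C1, C8 and N9, and partner B is `C[C:6]#[C:2]C(F)(F)F`, which bears C2 and C6. In partner A, C1 carries the vinyl group and is joined by a double bond to N9, which bears a methyl group and a formal plus charge, while C8 is a bare methylene end with a formal minus charge. In partner B, C6 carries a methyl group and C2 carries the trifluoromethyl group, and a triple bond joins these two carbons. In the drawn product, C1-C2 and C8-C6 have formed and close a five-membered ring that contains N9. C1-N9 drops to a single bond, both formal charges are gone, and C2 and C6 are joined by a double bond.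

The forecaster reasoned that partner A was rich in electrons and that the trifluoromethyl group made partner B poor in electrons. It expected the main orbital interaction to run from the highest occupied orbital of partner A into the lowest unoccupied orbital of partner B. The forecaster inferred its barrier from this pairing, because the ylide was unstabilized and the alkyne was strongly activated. The forecaster argued that the lowest unoccupied orbital of the alkyne would be largest at C6. The highest occupied orbital of the ylide was expected to be largest at C8, so C8-C6 should be the shorter forming bond. C2 was expected to be less available electronically, and C1 was thought to be slowed by its vinyl group. The forecaster concluded that the barrier and a strongly exothermic ring closure would place the transition state early, with both forming bonds still long.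

For the energies, the level is ωB97M-V/def2-TZVP//B3LYP-D3(BJ)/def2-SVP in the gas phase, the energies are given in electronic energy with zero-point energy and a barrier is counted from the separated molecules, unless something else is named. The whole step comes out at a -82.7 kcal/mol reaction energy between the separate, relaxed molecules of the two sides, in electronic energy with zero-point energy at ωB97M-V/def2-TZVP//B3LYP-D3(BJ)/def2-SVP in the gas phase. On the way, the path crosses a saddle point with a single imaginary frequency of 173i cm-1. The climb to this saddle point comes to a 2.6 kcal/mol barrier above the complex of the two partners, in electronic energy with zero-point energy at ωB97M-V/def2-TZVP//B3LYP-D3(BJ)/def2-SVP in the gas phase. The second figure for the same saddle point is a -1.4 kcal/mol barrier above the separated molecules, in electronic energy with zero-point energy at ωB97M-V/def2-TZVP//B3LYP-D3(BJ)/def2-SVP in the gas phase. The blind forecast of 9.0 kcal/mol for the barrier in electronic energy with zero-point energy above the separated molecules at ωB97M-V/def2-TZVP//B3LYP-D3(BJ)/def2-SVP in the gas phase turned out 10.4 kcal/mol too high. The minus sign means that the saddle point lies below the separated molecules, which first bind to a complex 4.0 kcal/mol below them.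

Splitting the saddle point into its two partners gives a view of the energy cost, and the electronic distortion energy of partner B at B3LYP-D3(BJ)/def2-SVP in the gas phase, 6.5 kcal/mol, is larger than that of partner A, 2.9 kcal/mol. Against this cost stands an electronic interaction energy of -14.3 kcal/mol between the two distorted partners at the transition state at B3LYP-D3(BJ)/def2-SVP in the gas phase. Among the frontier orbitals, partner A has the HOMO of partner A at -4.2 eV at B3LYP-D3(BJ)/def2-SVP, and partner B has the LUMO of partner B at 0.1 eV at B3LYP-D3(BJ)/def2-SVP. For the two possible pairings, the gap from the HOMO of partner B to the LUMO of partner A at B3LYP-D3(BJ)/def2-SVP, 7.3 eV, is larger than the gap from the HOMO of partner A to the LUMO of partner B at B3LYP-D3(BJ)/def2-SVP, 4.2 eV.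

The optimised structure of the saddle point has C1-C2 at 2.66 Å at the transition state. The forecast of 2.40 Å for C1-C2 turned out 0.26 Å too short. The second new bond appears with C8-C6 at 2.52 Å. The forecast of 2.20 Å for C8-C6 turned out 0.32 Å too short. Set side by side, C8-C6 at the transition state, 2.52 Å, is shorter than C1-C2, 2.66 Å. In the finished ring, the two bonds then measure C1-C2 at 1.52 Å at the product end of the path and C8-C6 at 1.51 Å. As for the motion across the saddle point, of the stretching of the two forming bonds in the imaginary mode, C8-C6 makes up 70%.

The electronic side of the saddle point needs one convention: by bond order is meant the Wiberg bond order in the IAO basis, by charge the IAO charge, at B3LYP-D3(BJ)/def2-SVP. The new bonds show a bond order of 0.12 for C1-C2 at the transition state and a bond order of 0.17 for C8-C6. The bonds inherited from the two partners show a bond order of 1.31 for C1-N9, a bond order of 1.34 for N9-C8 and a bond order of 2.58 for C2-C6. The methylene end carries -0.36 e on C8 at the reactant end of the path and -0.30 e on C8 at the transition state. Its partner atom in the new bond carries 0.04 e on C6 at the reactant end of the path and 0.00 e on C6 at the transition state. In terms of progress, C1-C2 stands at 12% of its change in bond order, and C8-C6 stands at 16% of its change in bond order. Over both new bonds, the two forming bonds have made 14% of their change in bond order on average. The blind forecast that the transition state would be early holds: this is an early transition state.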